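Study notes, nitrone plus chloroacetylene, so I can rebuild this one later without looking anything up.

Start with what hangs on the reacting atoms. The nitrone `CC(C)(C)[N+:7](=[CH2:6])[O-:1]` has a tert-butyl group on N7. Also on N7 are O1, which bears the formal negative charge, and the methylene carbon C6, joined by a double bond. N7 itself bears the formal positive charge. So the reacting end of this partner is a chain of three atoms: O1, N7 and C6. The alkyne `Cl[C:4]#[CH:5]` has a chlorine on C4 and a hydrogen on C5, so its two ends differ, and the pairing of ends matters.

The drawn product settles the pairing: `CC(C)(C)[N:7]1[CH2:6][CH:5]=[C:4](Cl)[O:1]1`. C6 is bonded to C5 and O1 is bonded to C4. The chlorine therefore stands on the carbon attached to oxygen, and the carbon with the hydrogen is attached to the methylene carbon. The product's ring has five atoms: N7, C6, C5, C4 and O1.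

Now the bookkeeping. Two bonds form, C6-C5 and O1-C4, and no bond is drawn as breaking: the product contains every atom of both partners. C6-N7 drops to a single bond. C6 keeps both its hydrogens, C5 keeps its hydrogen, and C4 keeps its chlorine. N7 ends up with three single bonds, to the tert-butyl group, to C6 and to O1, and the formal charges are gone from the drawing. At the saddle point the reacting atoms form a ring of five atoms.

Energies are electronic, at B3LYP-D3(BJ)/def2-SVP; the barrier is counted from the complex of the two partners; each number in a solvent rests on single points at the gas-phase geometries and is set against the gas phase; 0.5 kcal/mol or less counts as about the same. In the calculation this step has a barrier of 12.0 kcal/mol in the gas phase. With the conductor-like model, acetonitrile raises the barrier by 1.4 kcal/mol; toluene raises it by 0.8 kcal/mol. With SMD, acetonitrile raises the barrier by 0.4 kcal/mol; toluene leaves it unchanged to the tenth of a kcal/mol: both count as about the same as in the gas phase. Between the conductor-like model and SMD the barrier differs most for acetonitrile: by 1.0 kcal/mol, SMD's being the lower. Charges are IAO charges. The labelled atoms are the nitrone's O1, N7 and C6 and the alkyne's C4 and C5: C6-C5 and O1-C4 form, C6-N7 drops to a single bond, C5-C4 goes from triple to double as drawn, and N7-O1 is drawn single on both sides. Signs aside, the labelled atoms bear 0.25 e less charge at the transition state than at the reactant end of the path. Of every 100 steps computed alike whose labelled atoms bear over 0.10 e less charge, signs aside, at the transition state, acetonitrile in the conductor-like model lowers the barrier in 31, leaves it about the same in 37 and raises it in 32: this step is one of the 32 with the higher barrier; in SMD acetonitrile leaves this step's barrier about the same.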